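Read off the drawing, `CC(C)O/[CH:7]=[CH:6]\[CH2:1][O:4][C:9]#[N:8]` carries an isopropoxy group on the alkene carbon C7, and `CCC/[CH:7]=[CH:6]\[CH2:1][O:4][C:9]#[N:8]` carries a propyl group there. Next along the chain sits C6, the other alkene carbon, then the methylene carbon C1, which holds O4, and O4 holds the cyano group, with C9 triple-bonded to N8. Everything else in the two molecules is the same. The step as drawn for the isopropoxy case: `CC(C)O/[CH:7]=[CH:6]\[CH2:1][O:4][C:9]#[N:8]>>CC(C)O[C@@H:7]([CH:6]=[CH2:1])[N:8]=[C:9]=[O:4]`. N8-C7 forms and O4-C1 breaks. C1-C6 rises to a double bond, C6-C7 drops to a single bond, C9-N8 drops to a double bond, and C9-O4 rises to a double bond. The varied group stands directly on an atom that gains a bond.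

So what does swapping the group on C7 do to the barrier? The forecaster pictured a strongly polarized shift with positive charge shared between C1 and C7. It reasoned that the cyanate fragment would take on anionic character and the three-carbon unit allyl-cation character during the breaking of O4-C1. A lone pair on the isopropoxy oxygen should ease that charge at C7 and lower the transition state, while a propyl group would offer only weak donation. It argued that enol-ether conjugation would stabilize the isopropoxy reactant and offset part of that gain. The forecaster concluded that the isopropoxy member would have the lower barrier, and that the reactant's stabilization would trim the gap.

What follows is electronic energy at ωB97M-V/def2-TZVP on geometries from B3LYP-D3(BJ)/def2-SVP in the gas phase, with each barrier counted from the reactant at its lowest located minimum, wherever nothing else is named. The blind forecast that the isopropoxy member would have the lower barrier holds: the barrier in electronic energy above the reactant at its lowest located minimum at ωB97M-V/def2-TZVP//B3LYP-D3(BJ)/def2-SVP in the gas phase for the isopropoxy member, 13.1 kcal/mol, is lower than that for the propyl member, 18.8 kcal/mol. On the size of the gap, the blind forecast of 3.0 kcal/mol for the gap by which the isopropoxy member would lie below the other, both barriers taken in electronic energy above the reactant at its lowest located minimum at ωB97M-V/def2-TZVP//B3LYP-D3(BJ)/def2-SVP in the gas phase, came out 2.7 kcal/mol too small. In the calculation, the barrier in electronic energy above the reactant at its lowest located minimum at ωB97M-V/def2-TZVP//B3LYP-D3(BJ)/def2-SVP in the gas phase of the propyl member lies 5.7 kcal/mol above that of the isopropoxy member.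

Now the transition states, one bond at a time. The bond orders are of Wiberg's kind, in the IAO basis, at B3LYP-D3(BJ)/def2-SVP. Start with N8-C7, the bond that ends on the carbon carrying the varied group: N8-C7 at the transition state of the propyl member, 2.48 Å, is shorter than that bond at the transition state of the isopropoxy member, 2.71 Å. Then O4-C1, and here the two members are about the same in the O4-C1 distance and the mean share of their change in bond order that the two forming and breaking bonds have made, all at the transition state. Within each member, at the transition state of the isopropoxy member, N8-C7 is less advanced than O4-C1, and O4-C1 is further along than N8-C7 at the transition state of the propyl member. How evenly do the two bonds change? The synchronicity at the transition state of the isopropoxy member, 0.26, is smaller than that at the transition state of the propyl member, 0.43. As for the position on the path, the transition state is early in both members. Where the step ends, the reaction energy in electronic energy between the reactant and the product, each at its lowest located minimum at ωB97M-V/def2-TZVP//B3LYP-D3(BJ)/def2-SVP in the gas phase for the isopropoxy member, -23.0 kcal/mol, is higher than that for the propyl member, -26.9 kcal/mol. A second pair of barriers for later reference: the barrier in electronic energy above the reactant at its lowest located minimum at B3LYP-D3(BJ)/def2-SVP in the gas phase for the propyl member, 15.1 kcal/mol, is higher than that for the isopropoxy member, 9.3 kcal/mol.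

Which N8-C7 distance goes with the lower barrier here?

In this pair the lower barrier in electronic energy above the reactant at its lowest located minimum at ωB97M-V/def2-TZVP//B3LYP-D3(BJ)/def2-SVP in the gas phase goes with the longer N8-C7 distance at the transition state.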